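Exam question: follow the step `CC[C:5]#[N+:4][N-:6]C.CO[C@@H](C)[CH:1]=[O:9]>>CC[C:5]1=[N:4][N:6](C)[C@H:1]([C@H](C)OC)[O:9]1` from the reactant end to the product end, and give the position of the transition state and the height of its barrier.

The ring in which the bonds change has five atoms: C5, N4 and N6 belong to `CC[C:5]#[N+:4][N-:6]C`, C1 and O9 to `CO[C@@H](C)[CH:1]=[O:9]`. In the drawing of the former, C5 carries the ethyl group and a triple bond to N4, N4 carries the positive charge, and N6 carries the negative charge and the methyl group. In the latter, C1 is the aldehyde carbon, double-bonded to O9 and joined to the carbon that bears the methoxy group and a methyl group. Two bonds form: C5-O9 and N6-C1. They link the two ends of the chain C5, N4, N6 to the two ends of the carbonyl group. The drawn product `CC[C:5]1=[N:4][N:6](C)[C@H:1]([C@H](C)OC)[O:9]1` has a five-membered ring of these same atoms, with O9 bonded to both C1 and C5. O9-C1 drops to a single bond, C5-N4 is drawn as a double bond in that ring, and the drawing shows no formal charges on N4 and N6. The step drawn here, read from left to right, is a 1,3-dipolar cycloaddition of a nitrile imine to a carbonyl group.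

By bond order is meant the Wiberg bond order in the IAO basis, by charge the IAO charge. What the path has to settle is where the transition state lies, how high the barrier is, and how far the forming bonds have changed there. What follows is electronic energy at B3LYP-D3(BJ)/def2-SVP in the gas phase, with each barrier counted from the complex of the two partners, wherever nothing else is named.

The atoms to look at are C5 and O9, and N6 and C1. In the calculation, 1% of the way along the stretch of the path in which the bonds change, the electronic energy at B3LYP-D3(BJ)/def2-SVP in the gas phase lies 1.7 kcal/mol above the complex of the two partners; C5-O9 measures 2.79 Å (bond order 0.02), N6-C1 measures 2.51 Å (0.10).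

Where does the transition state lie? The transition state comes at 48% of the stretch of the path in which the bonds change. How high is the barrier? The calculation gives a 4.9 kcal/mol barrier at B3LYP-D3(BJ)/def2-SVP in the gas phase, in electronic energy, above the complex of the two partners. Beside it stands a 4.5 kcal/mol barrier at ωB97M-V/def2-TZVP//B3LYP-D3(BJ)/def2-SVP in the gas phase, in electronic energy, above the complex of the two partners. How far have the two forming bonds changed at the transition state? The two forming bonds have made 25% of their change in bond order at the transition state, on average: by that measure (under 40% early, over 60% late) it is early; where it lies on the way, in per cent of the stretch, is another measure. The path has a single stage.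

Now look at C5 and O9, and N6 and C1, once more. 76% of the way along the stretch of the path in which the bonds change, the electronic energy at B3LYP-D3(BJ)/def2-SVP in the gas phase lies 9.4 kcal/mol below the complex of the two partners; C5-O9 measures 1.83 Å (bond order 0.61), N6-C1 measures 1.76 Å (0.74). At 76% of that stretch the path is not yet at its end: the energy there lies 39.4 kcal/mol above the minimum at the product end of the path. The step has a reaction energy of -48.8 kcal/mol at B3LYP-D3(BJ)/def2-SVP in the gas phase, in electronic energy, between the minima at the two ends of the path.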